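The step drawn as `C[c:3]1[cH:6][c:8](N)[nH][cH:4]1>>C[C:3]1=[CH:6][C@:8]2(N)N[C@H:4]12` carries an amino group on C8 and a methyl group on C3, and C4 and C6 each bear one hydrogen. Steps of two public data sets, computed anew, with the same pattern of forming, breaking and order-changing bonds between the same elements make up its class.

What is the reactant? It is a pyrrole, a five-membered ring of four carbons and one nitrogen, with C3, C6, C8 and C4 as its carbons. The ring nitrogen bears one hydrogen and is bonded to C4 and C8. C3 is bonded to C4, C6 is bonded to C8, and C3 and C6 are bonded to each other.

Which atoms are joined in the step? C4 and C8 share no bond in the reactant: the ring nitrogen lies between them on one side, C3 and C6 on the other. C4-C8 forms across the ring. No bond breaks, no hydrogen moves, and the methyl and amino groups stay on their carbons.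

What becomes of the other ring bonds? Drawn with alternating bonds, the pyrrole has double bonds at C3-C4 and C8-C6 and a single bond at C3-C6. C3-C4 drops to a single bond, C8-C6 drops to a single bond, and C3-C6 rises to a double bond.

What is new in the product? A three-membered ring of C4, C8 and the nitrogen shares the new C4-C8 bond with a four-membered carbon ring of C3, C6, C8 and C4. C8 now bears the amino group, the ring nitrogen, C4 and C6; C4 bears its hydrogen, the ring nitrogen, C3 and C8. Both are drawn as stereocentres.

On geometries from B3LYP-D3(BJ)/def2-SVP throughout: electronic energies in the gas phase, with barriers from the minimum at the reactant end of the path. At M06-2X/def2-TZVP this step's barrier is 87.8 kcal/mol, at ωB97M-V/def2-TZVP 86.7 kcal/mol: a move by -1.1 kcal/mol. The 60 steps of its class computed alike show -1.2 kcal/mol in the median for that change, eight of ten between -1.9 kcal/mol and -0.7 kcal/mol: this step lies inside that span. What to allow for on a next step of this class computed alike: 0.7 kcal/mol around the barrier at M06-2X/def2-TZVP with the class's median added, as in eight of ten or more of these steps. For this step too the sum came within the allowance: 86.6 kcal/mol, 0.1 kcal/mol from its barrier at ωB97M-V/def2-TZVP; with nothing added the two barriers lie 1.1 kcal/mol apart; this step is itself among the 60 steps counted.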